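Question: which bonds change in the step below, how far and which way is its barrier corrected, and what margin does a further step of its class call for? In `C/[N+:1]([CH2-:8])=[CH:5]/[C:6](C)=[O:3].C[C:10]#[C:2]CO>>C[N:1]1[CH2:8][C:2](CO)=[C:10](C)[C@H:5]1[C:6](C)=[O:3]`, the ylide carries a methyl group on N1, which stands between the two reacting carbons: C8 is a methylene end with a formal negative charge, and C5 bears one hydrogen and an acetyl group, whose carbonyl is C6 with O3. N1 has a formal positive charge and a double bond to C5. In the alkyne, C10 bears a methyl group and C2 a hydroxymethyl group, and the two carbons are joined by a triple bond. The step drawn here, read from left to right, is a 1,3-dipolar cycloaddition of an azomethine ylide to an alkyne. Two bonds form, C5-C10 and C8-C2, while C10-C2 drops to a double bond and N1-C5 to a single bond. New in the product is a five-membered ring of N1, C8, C2, C10 and C5, in which N1 is a neutral amine nitrogen and C5 is a stereocentre. The two barriers are taken from the separated molecules; one level serves throughout, B3LYP-D3(BJ)/def2-SVP in the gas phase, for geometries and harmonic frequencies too; in this class two molecules meet at the saddle point. No vibration is ever at rest; what all of them keep at absolute zero is the zero-point energy, and its change enters the barrier. For this step the calculation gives 2.2 kcal/mol in electronic energy and 3.7 kcal/mol with zero-point energy: its correction is +1.5 kcal/mol. A median correction of +1.2 kcal/mol comes from 209 counted steps of the class; the range +0.7 kcal/mol to +1.6 kcal/mol covers four of five; the step told here lies inside that range. With 1.2 kcal/mol added, the electronic barrier met the barrier with zero-point energy within 0.5 kcal/mol in at least four of five counted steps; the same serves for a further step of the class. Applied here the rule yields 3.4 kcal/mol, the calculation 3.7 kcal/mol; that leaves 0.3 kcal/mol, which is inside the margin.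

How often such an estimate holds was counted on some computed cases of the class; for further cases it may hold less often.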